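Look first at what sits on the reacting atoms. In `CC(=O)[CH:2]=[N+:6]=[N-:3]` the carbon C2 carries an acetyl group on one side and the two nitrogens N6 and N3 on the other. In `CC/[CH:1]=[CH:5]/C` the double bond C5-C1 has a methyl group on C5 and an ethyl group on C1, on opposite sides. What has to happen? The new bonds C2-C5 and N3-C1 close the ring of `CC[C@H:1]1[N:3]=[N:6][C@H:2](C(C)=O)[C@@H:5]1C`, and at the saddle point the reacting atoms make a ring of five, with the acetyl carbonyl group turned s-trans to the reacting double bond C2-N6.

How high would you put the climb from the drawings alone? A forecaster reasoned that the acetyl group should leave the dipole short of electrons at C2, so that the alkene would be the giving partner. It thought that two alkyl groups should help that donation somewhat, but that they would also get in the way at both new bonds. It expected a cost for bending the dipole and pyramidalising the alkene carbons. For the reaction energy, the forecaster reasoned that two pi bonds would be traded for two sigma bonds, and it expected this gain to be tempered by the lost conjugation of the acetyl group and by the tension of the ring.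

Now you need a convention: energies are given in electronic energy at ωB97M-V/def2-TZVP//B3LYP-D3(BJ)/def2-SVP in the gas phase, unless something else is named, and a barrier is counted from the separated molecules. The saddle point then stands at a 20.8 kcal/mol barrier in electronic energy above the separated molecules at ωB97M-V/def2-TZVP//B3LYP-D3(BJ)/def2-SVP in the gas phase. On that height, the blind forecast of 19.0 kcal/mol for the barrier in electronic energy above the separated molecules at ωB97M-V/def2-TZVP//B3LYP-D3(BJ)/def2-SVP in the gas phase was 1.8 kcal/mol too low, which counts as a hit. The product side comes out as a -31.7 kcal/mol reaction energy in electronic energy between the separate, relaxed molecules of the two sides at ωB97M-V/def2-TZVP//B3LYP-D3(BJ)/def2-SVP in the gas phase. The blind forecast of -38.0 kcal/mol for the reaction energy in electronic energy between the separate, relaxed molecules of the two sides at ωB97M-V/def2-TZVP//B3LYP-D3(BJ)/def2-SVP in the gas phase was 6.3 kcal/mol too low.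

Is that the only barrier you can quote? Walk through the kinds of energy. With vibrations at rest included, you get a 22.3 kcal/mol barrier in electronic energy with zero-point energy above the separated molecules at ωB97M-V/def2-TZVP//B3LYP-D3(BJ)/def2-SVP in the gas phase. Next comes a 21.6 kcal/mol barrier in enthalpy above the separated molecules at ωB97M-V/def2-TZVP//B3LYP-D3(BJ)/def2-SVP in the gas phase. Then you reach a 35.1 kcal/mol barrier in free energy (harmonic, 1 atm) above the separated molecules at ωB97M-V/def2-TZVP//B3LYP-D3(BJ)/def2-SVP in the gas phase. What is the treatment of low modes after Grimme? Each vibration's entropy is placed between that of a harmonic oscillator and that of a free rotor, closer to the rotor the softer the vibration, while zero-point energy and enthalpy stay harmonic. With it the calculation finds a 35.8 kcal/mol barrier in free energy (low modes after Grimme, 1 atm) above the separated molecules at ωB97M-V/def2-TZVP//B3LYP-D3(BJ)/def2-SVP in the gas phase. Change the standard state and you have a 33.9 kcal/mol barrier in free energy (low modes after Grimme, 1 M) above the separated molecules at ωB97M-V/def2-TZVP//B3LYP-D3(BJ)/def2-SVP in the gas phase.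

What do other levels say on the same geometries? Here with the saddle point and the minima on both sides kept as optimised at B3LYP-D3(BJ)/def2-SVP, the barrier in electronic energy above the separated molecules in the gas phase comes to 16.4 kcal/mol at B3LYP-D3(BJ)/def2-SVP, 24.0 kcal/mol at B3LYP/6-31G(d), 23.0 kcal/mol at ωB97X-D/def2-TZVP and 20.8 kcal/mol at ωB97M-V/def2-TZVP. Last, the solvent models: going from the gas phase to the SMD (solvation model based on density) continuum model of acetonitrile at B3LYP-D3(BJ)/def2-SVP, in electronic energy, raises the barrier, counted from the separated molecules, by 1.1 kcal/mol, and going from the gas phase to the SMD (solvation model based on density) continuum model of toluene at B3LYP-D3(BJ)/def2-SVP, in electronic energy, moves the barrier, counted from the separated molecules, by 1.0 kcal/mol, which counts as about the same.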